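Which bonds have to be made and broken in `C[C@:7]1(c2cc(F)cc(F)c2)[CH:6]=[CH:8][CH2:3][S:2]1(=O)=O>>C/[C:7](c1cc(F)cc(F)c1)=[CH:6]/[CH:8]=[CH2:3].O=[S:2]=O`, how high is the barrier of this step, and what does that barrier say for a next step of its class?

As drawn, from left to right, this step is a cheletropic loss of sulfur dioxide from a 3-sulfolene to a diene.

Two bonds have to break, C7-S2 and C3-S2, and these are the two bonds that hold S2 in the ring. C7-C6 rises to a double bond, C8-C3 rises to a double bond, and C6-C8 drops to a single bond. No bond forms between atoms that were apart in the reactant: the bonds gained are the second bonds of two pairs of atoms already joined.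

The reactant is a five-membered ring of C7, C6, C8, C3 and S2. S2 is the sulfone sulfur, bearing two oxygen atoms outside the ring and bonded to C7 and C3 within it. C3 is a methylene carbon with two hydrogens and no other substituent. C7 is a quaternary stereocentre: beyond S2 and C6 it bears a methyl group and a phenyl ring with two fluorine atoms, each meta to the ring carbon joined to C7. C6 and C8 each bear one hydrogen and share the five-membered ring's one carbon-carbon double bond.

The step gives two molecules. One is sulfur dioxide, S2 with its two oxygen atoms and nothing else. The other is an open-chain diene, with C7-C6 and C8-C3 as its new double bonds: C3 is now a terminal methylene, and C7 bears the methyl group and the aryl ring, drawn with the methyl group trans to C8 across C7-C6. C7 is no stereocentre in the diene.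

Geometries from B3LYP-D3(BJ)/def2-SVP; on them electronic energies in the gas phase, barriers from the reactant at its lowest located minimum.

The barrier of this step: 18.4 kcal/mol at B3LYP-D3(BJ)/def2-SVP; 22.1 kcal/mol at B3LYP-D3(BJ)/def2-TZVP; the move, +3.7 kcal/mol.

Eight of ten of the 477 steps of its class computed alike show a move between +3.7 kcal/mol and +6.3 kcal/mol, with a median of +5.2 kcal/mol: this step lies at the lower edge of that span.

The barrier at B3LYP-D3(BJ)/def2-SVP with the class's median added came within 1.5 kcal/mol of the barrier at B3LYP-D3(BJ)/def2-TZVP in eight of ten or more of these steps: allow for as much on a next step of the class.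

Held against this step: the sum, 23.6 kcal/mol, lies 1.5 kcal/mol from the barrier at B3LYP-D3(BJ)/def2-TZVP, 22.1 kcal/mol: inside the allowance. On the same geometries the more reliable ωB97M-V/def2-TZVP gives this step a barrier of 32.4 kcal/mol.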